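The question is what happens in `C1CC1[C:2]#[N+:6][O-:5].O=C/[CH:7]=[CH:8]/C(F)(F)F>>O=C[C@H:7]1[C:2](C2CC2)=[N:6][O:5][C@@H:8]1C(F)(F)F` and how high its barrier is.

Two bonds have to be made: C2-C7 and O5-C8. No bond has to break outright, since every pair of atoms joined in the reactants is still joined in the product. C2-N6, drawn triple in the reactant, is a double bond in the product, and C7-C8 drops to a single bond. O5-N6 is drawn single on both sides of the reaction arrow.

One partner, `[O-:5][N+:6]#[C:2]C1CC1`, is a nitrile oxide: a chain of three atoms, C2, N6 and O5, with a cyclopropyl group on C2, a plus on N6 and a minus on O5. The other partner, `O=C/[CH:7]=[CH:8]/C(F)(F)F`, is an alkene whose two carbons are C7 and C8. C7 bears the formyl group, C8 bears the trifluoromethyl group, and these two groups stand on opposite sides of the double bond as drawn.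

The labels give the orientation. The carbon end of the chain, C2, joins the formyl-bearing carbon C7, and the oxygen end, O5, joins the trifluoromethyl-bearing carbon C8. Both ends of the chain meet both ends of the alkene, so a ring closes. In the product, `O=C[C@H:7]1[C:2](C2CC2)=[N:6][O:5][C@@H:8]1C(F)(F)F`, its members run C7, C2, N6, O5, C8 and back to C7. N6 and O5 are drawn there with neither plus nor minus. C2 still bears the cyclopropyl group, the formyl group stays on C7 and the trifluoromethyl group stays on C8. C7 and C8 are both stereocentres as drawn. The formyl group itself is drawn unchanged on both sides.

At the transition state of this step the reacting atoms form a ring of five atoms, and the carbonyl of the formyl group is s-trans to the reacting C7-C8 double bond.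

Each number in a solvent rests on single points at the gas-phase geometries, in electronic energy at B3LYP-D3(BJ)/def2-SVP, and is set against the gas phase; the barrier is counted from the complex of the two partners; up to 0.5 kcal/mol counts as about the same.

For this step the calculation gives a barrier of 10.9 kcal/mol in the gas phase.

The conductor-like model raises the barrier by 0.1 kcal/mol in acetonitrile and leaves it unchanged to the tenth of a kcal/mol in toluene: both count as about the same as in the gas phase.

SMD raises the barrier by 0.3 kcal/mol in acetonitrile and raises it by 0.5 kcal/mol in toluene: both count as about the same as in the gas phase.

Which of the two continuum models is used, the conductor-like one or SMD, moves the barrier by no more than 0.5 kcal/mol for either solvent.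

Charges are IAO charges.

The labelled atoms as drawn are the nitrile oxide carbon C2, its nitrogen N6 and its oxygen O5, and the alkene carbons C7 and C8; at them C2-C7 and O5-C8 form, C2-N6 goes from triple to double, and C7-C8 drops to a single bond.

The labelled atoms bear about as much charge, whatever its sign, at the transition state as at the reactant end of the path.

Of every 100 steps computed alike whose labelled atoms bear about as much charge, signs aside, at the transition state, acetonitrile in the conductor-like model lowers the barrier in 51, leaves it about the same in 33 and raises it in 16: this step is one of the 33 with about the same barrier; in SMD acetonitrile leaves this step's barrier about the same.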